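Every bond stays in place on both sides of this step, and one drawing serves for start and end alike: `[NH:7]([C:3](=[O:5])[C:6](C)([CH3:2])C)[c:8]1sc(-c2csc(Nc3cc(Cl)ccc3OC)n2)c[n:1]1`. The chloro-substituted methoxyphenyl ring, the amino link and both thiazole rings keep their connections throughout. The moving part is C3-N7: C3 bears O5 and, through C6, a tert-butyl group, while N7 bears H7 and C8, a carbon of the outer thiazole ring. What happens here is a rotation about the bond from carbon to nitrogen in an N-aryl amide. H7 and C8 trade places: H7 is on the side of O5 in the form it leaves, C8 in the form it reaches. The source of geometries and energies is a neural network potential named OrbMol v2.

The forecaster took the form with H7 beside O5 as the strained rotamer, with the thiazole ring on the same side as the tert-butyl group and forced out of the amide plane, at a cost in conjugation with nitrogen. The end form looked to the forecaster like the usual arrangement, where the ring could lie flat and its sulfur could touch O5, and the step was therefore judged clearly downhill, by more than for a simple anilide. For the barrier the forecaster reasoned from the stable form: rotation broke amide resonance, the electron-poor ring competed for the nitrogen lone pair and cut that cost, and the lost sulfur-oxygen contact added to it. Taking away the gap between the two forms, and counting on strain released as the groups moved perpendicular, the forecaster settled on a modest barrier from the start. At the transition state the forecaster pictured the lone pair no longer donating into the carbonyl and the nitrogen pyramidalizing, and therefore foresaw a longer C3-N7.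

The calculation then gave its own account, beginning with the energies. Energies are gas-phase electronic energy, measured from the starting minimum, if nothing else is said. It places a saddle point 6.7 kcal/mol above the start in electronic energy. The path was traced from one initial conformer. Thermal terms give 6.7 kcal/mol as the free energy of activation at 298 K (low modes treated after Grimme). The forecast of 10.5 kcal/mol for the barrier in electronic energy ended up 3.8 kcal/mol too high. The step ends 9.4 kcal/mol below its start in electronic energy. In free energy at 298 K, end minus start is -9.3 kcal/mol. The profile also holds 16.1 kcal/mol in electronic energy for the reverse step. The guess of -8.0 kcal/mol for end minus start in electronic energy ended up 1.4 kcal/mol too high. The potential stands in for ωB97M-V with def2-TZVPD.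

The geometry follows, beginning with the axis. In the form it leaves C3-N7 is 1.39 Å, at the saddle point 1.46 Å, in the form it reaches 1.37 Å. The guess for the axis at the transition state, 1.44 Å, lay 0.02 Å too short. At the transition state both groups on N7 lean toward O5, one on each face of the carbonyl plane. The torsion angle O5-C3-N7-H7 reads 59° at the transition state, against about 10° in the form it leaves and about 180° in the form it reaches. The torsion angle O5-C3-N7-C8 moves from about 165° in the form it leaves to -67° at the saddle and to about 0° in the form it reaches. The total of the bond angles around N7 reads about 340° at the saddle point, against 357° in the form it leaves and 360° in the form it reaches. Only one of the two paths over the top was computed. A turn about C8-N7 comes with the motion. The tilt about C8-N7, counted from flat, is about 85° in the form it leaves, about 35° in the transition state and about 0° in the form it reaches. The group joined through C3-C6 turns as well. At the saddle point the dihedral angle N7-C3-C6-C2 comes to -56°; it is about 45° in the form it leaves and about -125° in the form it reaches.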